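`C/[CH:7]=[N+:8](/C)[O-:1].CO[C:6](C)=[CH2:2]>>CO[C@@:6]1(C)[C@@H:7](C)[N:8](C)[O:1][CH2:2]1`

`C/[CH:7]=[N+:8](/C)[O-:1].C[C:6](C(F)(F)F)=[CH2:2]>>C[C@H:7]1[N:8](C)[O:1][CH2:2][C@@:6]1(C)C(F)(F)F`

As drawn, from left to right, either reaction is a 1,3-dipolar cycloaddition of a nitrone to an alkene.

The nitrone stays the same in the methoxy member and the trifluoromethyl member: a carbon, C7, carrying one methyl group and one hydrogen, is double-bonded to N8, which carries a second methyl group, a formal plus charge and O1 with its formal minus charge. Part of the alkene stays the same as well: a bare methylene carbon, C2, is double-bonded to C6, and C6 bears a methyl group. In each reaction two bonds form, C7-C6 and O1-C2. C7-N8 drops to a single bond, and C6-C2 drops to a single bond. No atom is lost from either partner: two molecules add up to one. The one change sits on C6. The methoxy member has a methoxy group there, bonded through its oxygen, and the trifluoromethyl member has a trifluoromethyl group there, bonded through its carbon. C6 is one of the atoms that takes a new bond, and the changed group stands directly on it. Each product is a neutral, saturated five-membered ring running O1, N8, C7, C6, C2 and back to O1, with C6 holding its methyl group and the changed group.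

No lower barrier is named where the two lie within 1.0 kcal/mol; the zero of both barriers is the separated molecules; the barriers are given in electronic energy, all of them at B3LYP-D3(BJ)/def2-SVP; both media use one set of geometries, optimised in the gas phase.

The methoxy member comes to a barrier of 20.3 kcal/mol in the gas phase, the trifluoromethyl member to one of 11.0 kcal/mol; between the two lies a gap of 9.3 kcal/mol, the trifluoromethyl member being the lower.

In a conductor-like polarizable continuum model of acetonitrile one finds a barrier of 24.0 kcal/mol for the methoxy member and of 14.1 kcal/mol for the trifluoromethyl member, a gap of 9.9 kcal/mol with the trifluoromethyl member as the lower.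

Set against the gas phase, the conductor-like model of acetonitrile moves the methoxy member's barrier by +3.7 kcal/mol and the trifluoromethyl member's by +3.1 kcal/mol; the gap, the trifluoromethyl member's barrier less the methoxy member's, goes from -9.3 kcal/mol to -9.9 kcal/mol: a move of 0.6 kcal/mol.

Taking the counted pairs of the class together, 348 pairs of 443 reactions, by size, the median move is 3.1 kcal/mol for a barrier and 0.5 kcal/mol for a gap, and eight gaps of ten move by 1.0 kcal/mol or less; of the 252 pairs with a called gap in the gas phase the order is the same in the conductor-like model of acetonitrile for 222, the other way round for 2 and too close to call for 28; the class's count takes in this pair too.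

Turning to a further pair of the class, the gap in the conductor-like model of acetonitrile is estimated as the gap in the gas phase, plus or minus 1.0 kcal/mol in eight cases of ten; a single barrier is another matter: its median move, 3.1 kcal/mol, is at least twice the gap's, 0.5 kcal/mol; these numbers leave aside how near the continuum model comes to the truth.

The gap of this pair moves by 0.6 kcal/mol, which lies within the 1.0 kcal/mol that covers eight cases of ten; the trifluoromethyl member has the lower barrier in the gas phase and in the conductor-like model of acetonitrile alike: the order holds.

How often such an estimate holds was counted on some computed cases of the class; for further cases it may hold less often.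

Each member's transition state is the endo one; the exo paths are not compared here. Endo and exo go by the alkene's methyl group here, and not by its trifluoromethyl or ether group.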